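`COC(=O)O[C:5]1=[CH:1][C@H:4](c2ccccc2)[N:8]=[N:7][CH2:6]1>>COC(=O)O[C:5](/[CH:1]=[CH:4]\c1ccccc1)=[CH2:6].[N:8]#[N:7]`

`CCC(=O)[C:5]1=[CH:1][C@H:4](c2ccccc2)[N:8]=[N:7][CH2:6]1>>CCC(=O)[C:5](/[CH:1]=[CH:4]\c1ccccc1)=[CH2:6].[N:8]#[N:7]`

The pair shown is made of two reactions of a single class: each time, from left to right as drawn, a retro-Diels-Alder loss of dinitrogen from a 3,6-dihydropyridazine to a diene.

Common to the methoxycarbonyloxy member and the propanoyl member: the left-hand side is one molecule, a six-membered ring of C5, C1, C4, N8, N7 and C6 with a phenyl group on C4, and the right-hand side is two molecules, an open-chain diene and dinitrogen. In the ring, C1 and C5 are doubly bonded, N7 and N8 are doubly bonded, and C6 is a methylene carbon.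

The changes are the same for both members. Gone on the right-hand side are C4-N8 and C6-N7, two single bonds, and with them the ring. C1-C5 drops to a single bond. C4-C1 rises to a double bond, and so does C5-C6. N7-N8 is a triple bond on the right-hand side: that is the dinitrogen molecule. The diene chain reads C6, C5, C1, C4, with the phenyl group on C4 and C6 as a terminal methylene.

One group changes, the one on C5. In the methoxycarbonyloxy member, C5 bears the methoxycarbonyloxy group through an oxygen atom; in the propanoyl member, C5 bears the propanoyl group through its carbonyl carbon. On the left-hand side, the group stands on an atom of the C1-C5 double bond, next to C6, which is bonded to N7. On the right-hand side, it stands on C5 still, the inner diene carbon between the C5-C6 double bond and the C1-C5 single bond.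

For both members the reaction energy is taken between the separate, relaxed molecules of the two sides, right-hand side less left-hand side; a difference of 1.0 kcal/mol or less is too close to call; above that, the lower reaction energy is the more negative or less positive one; the structures of reactants and products were optimised once, in the gas phase, and both media use them; the reaction energies compared are electronic ones, from the single level B3LYP-D3(BJ)/def2-SVP.

The reaction energies in the gas phase are -32.3 kcal/mol (the methoxycarbonyloxy member) and -31.3 kcal/mol (the propanoyl member); with a difference of 1.0 kcal/mol no lower member is named.

The methoxycarbonyloxy member has a reaction energy of -31.3 kcal/mol in a conductor-like polarizable continuum model of toluene, the propanoyl member one of -29.5 kcal/mol; the difference comes to 1.8 kcal/mol, and the lower value belongs to the methoxycarbonyloxy member.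

The difference, the propanoyl member's reaction energy less the methoxycarbonyloxy member's, is what a formal exchange would cost or give: the propanoyl member's reaction forwards together with the methoxycarbonyloxy member's backwards.

Putting the conductor-like model of toluene in place of the gas phase shifts the methoxycarbonyloxy member's reaction energy by +1.0 kcal/mol and the propanoyl member's by +1.8 kcal/mol: the difference goes from +1.0 kcal/mol to +1.8 kcal/mol, a change of 0.8 kcal/mol.

For 315 counted pairs from 253 reactions of the class, 0.2 kcal/mol is the median size of a difference's change, 1.7 kcal/mol that of a reaction energy's shift; in eight pairs out of ten the change is 0.4 kcal/mol or less; ranking is possible in the gas phase for 240 pairs: in the conductor-like model of toluene the ranking comes out the same in 233, opposite in none, too close to call in 7; this pair is one of the pairs counted for the class.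

In the case of one more pair from this class, take the difference as it stands in the gas phase and use that value in the conductor-like model of toluene: eight pairs out of ten stay within 0.4 kcal/mol; in 233 of the 240 ranked pairs the lower member stays the same; one reaction energy alone shifts by 1.7 kcal/mol in the median, at least double the 0.2 kcal/mol of a difference; the 0.4 kcal/mol reflects how the differences scatter, not how accurate the continuum model is.

In this pair the difference changes by 0.8 kcal/mol, outside the rule's 0.4 kcal/mol; and a ranking is possible in the conductor-like model of toluene (the methoxycarbonyloxy member lower) but not in the gas phase.

How often such an estimate holds was counted on some computed cases of the class; for further cases it may hold less often.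

On the same geometries the more reliable ωB97M-V/def2-TZVP gives gas-phase reaction energies of -36.2 kcal/mol for the methoxycarbonyloxy member and -36.7 kcal/mol for the propanoyl member. In toluene, by the same solvent shifts as above, they become -35.2 kcal/mol for the methoxycarbonyloxy member and -34.9 kcal/mol for the propanoyl member, so there the two reaction energies are too close to rank.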